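`COC(=O)C1(C)CC[C:5](=[O+:2][O-:8])[CH2:1]C1`

H1-O8 has to form and H1-C1 has to break in `COC(=O)C1(C)CC[C:5](=[O+:2][O-:8])[CH2:1]C1>>COC(=O)[C@@]1(C)CC[C:5]([O:2][OH:8])=[CH:1]C1`. As drawn, from left to right, this step is a 1,4-shift of a hydrogen from the syn alkyl group of a carbonyl oxide to its end oxygen.

I start with what I can read off the drawing. The reactant is `COC(=O)C1(C)CC[C:5](=[O+:2][O-:8])[CH2:1]C1`. Its ring has six carbons. One ring carbon carries a methyl group and the ester group. That carbon takes no part in the bonds I have to track. Three ring bonds away from it, in either direction, sits C5. C5 is double-bonded to O2. O2 holds the formal positive charge and is single-bonded to O8. O8 holds the formal negative charge. C1 is the ring carbon next to C5, and it is a methylene carbon with H1 on it. H1 is the atom that moves. It goes from C1 to O8, and O2 stands between C5 and O8.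

Now the other side of the arrow. The product is `COC(=O)[C@]1(C)C[CH:1]=[C:5]([O:2][OH:8])CC1`. O8 now holds the former H1 and has lost its formal charge. O2 has lost its formal charge too. C1-C5 rises to a double bond. C5-O2 drops to a single bond.

So three things stay open for me: how high the barrier is, where the transition state lies, and what the whole step is worth in energy. I will ask each one when I reach it.

I fix my terms now. Unless something else is named, barriers are counted from the minimum at the reactant end of the path and given in electronic energy, in the gas phase, at B3LYP-D3(BJ)/def2-SVP. Also, the bond orders are of Wiberg's kind, in the IAO basis.

I look at H1 and its two partners, C1 and O8. On the computed path, the point at 26% of the stretch of the path in which the bonds change has an electronic energy at B3LYP-D3(BJ)/def2-SVP in the gas phase of 13.0 kcal/mol above the minimum at the reactant end of the path, with 1.52 Å for H1-O8 (bond order 0.23), 1.23 Å for H1-C1 (0.65).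

How high is the barrier? The calculation gives a barrier of 15.1 kcal/mol at B3LYP-D3(BJ)/def2-SVP in the gas phase, in electronic energy, above the minimum at the reactant end of the path. Beside that stands a barrier of 14.9 kcal/mol at ωB97M-V/def2-TZVP//B3LYP-D3(BJ)/def2-SVP in the gas phase, in electronic energy, above the minimum at the reactant end of the path.

Where does the transition state lie? The transition state is reached at 35% of the stretch of the path in which the bonds change.

How far have H1-O8 and H1-C1 come at that point? Early or late is judged here by the bond orders: on average the two forming and breaking bonds have come 43% of their way at the transition state (early under 40%, late over 60%), which makes it central; the place on the way, in per cent of the stretch, is a second measure. Along the path the bonds change in one stage.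

I turn to H1-O8 and H1-C1 once more. Along the computed path, the point at 51% of the stretch of the path in which the bonds change has an electronic energy at B3LYP-D3(BJ)/def2-SVP in the gas phase of 6.7 kcal/mol above the minimum at the reactant end of the path, with 1.10 Å for H1-O8 (bond order 0.64), 1.58 Å for H1-C1 (0.21).

In the calculation, the path goes on beyond the point at 51% of that stretch: the energy there is still 24.7 kcal/mol above the minimum at the product end of the path. The computed step has a reaction energy of -18.0 kcal/mol at B3LYP-D3(BJ)/def2-SVP in the gas phase, in electronic energy, between the minima at the two ends of the path.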